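Begin with the ring of atoms in which the bonds change, five of them, and read it off the step as drawn: `C[C:8](C)=[S+:3][O-:7].COC(=O)[C:2](OC(C)=O)=[CH2:9]>>COC(=O)[C@:2]1(OC(C)=O)[C:8](C)(C)[S:3][O:7][CH2:9]1`. As drawn, from left to right, this step is a 1,3-dipolar cycloaddition of a sulfine (a thiocarbonyl oxide) to an alkene.

What do you have on the left? The sulfine is a chain of three atoms, C8, S3 and O7, with a drawn double bond C8-S3. Two methyl groups sit on C8, S3 carries the formal positive charge, and O7 carries the formal negative one. Its partner is the alkene, where a double bond joins C2 and C9. C9 is a methylene end, and C2 carries a methyl ester group and an acetoxy group.

And on the right? You have one molecule, a saturated ring of five atoms, with no formal charge on any atom.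

Which bonds are new? C8-C2 forms, joining the sulfine's carbon to the substituted alkene carbon, and O7-C9 forms, joining the sulfine's oxygen to the methylene end.

Which bonds are gone? No pair of atoms bonded on the left is parted on the right. Two drawn double bonds are what give way: C8-S3 drops to a single bond, and C2-C9 drops to a single bond.

What do you find at the two carbons of the new carbon-carbon bond? C2 and C8 each end with four bonds to non-hydrogen atoms, and C2 is a stereocentre, drawn as one of its two mirror forms.

Both reaction energies are differences between the separate, relaxed molecules of the two sides, product side less reactant side; in this class two molecules become one; a single level serves throughout, B3LYP-D3(BJ)/def2-SVP in the gas phase, for geometries and harmonic frequencies too; free energies are for ideal gases at 298.15 K, each species at 1 atm. The correction of this step is +19.2 kcal/mol: its reaction energy is -37.5 kcal/mol in electronic energy and -18.3 kcal/mol in free energy. Two molecules end as one, so free motion has turned into vibration: the entropy term alone comes to +15.9 kcal/mol; zero-point energy and thermal enthalpy make up the other +3.3 kcal/mol of the correction. Over all 22,021 computed steps in which two molecules become one, whatever their class, none larger than 28 non-hydrogen atoms, the median correction is +18.1 kcal/mol, four in five from +16.1 kcal/mol to +19.7 kcal/mol; where no class is known, add 18.1 kcal/mol to the electronic reaction energy and keep a margin of 2.0 kcal/mol. The margin is too narrow for some kinds of joining, though, whose correction is only about 15 kcal/mol. Set apart as this class, 512 counted steps show a median correction of +18.6 kcal/mol, with +17.7 kcal/mol to +19.7 kcal/mol for four in five; this step lies inside that range. The reaction energy in free energy of a further step of this class is estimated by its electronic reaction energy plus 18.6 kcal/mol, the margin being 1.1 kcal/mol, as far as that range reaches from the median; both margins are on the correction between the two kinds of energy, neither on the level's own error. The coarser rule, worked on this step, gives -19.4 kcal/mol where the calculation has -18.3 kcal/mol: 1.1 kcal/mol apart, inside the coarser rule's margin of 2.0 kcal/mol. With the class's median instead, -37.5 kcal/mol plus 18.6 kcal/mol makes -18.9 kcal/mol, 0.6 kcal/mol away from the computed -18.3 kcal/mol, inside the class's margin of 1.1 kcal/mol; of the two the class's rule lands nearer. The def2-SVP basis is too small for the bonds of oxidised sulfur. This step's electronic reaction energy is better taken from ωB97M-V/def2-TZVP, which on the same geometries gives -30.1 kcal/mol.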